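Bonds to make and break in `N#CC/[CH:8]=[S+:1]/[O-:5].C[C:4]#[C:9]Br>>C[C:4]1=[C:9](Br)[O:5][S:1][C@H:8]1CC#N`: C8-C4 forms and O5-C9 forms, and those are the two new bonds of the step. Nothing on the drawing breaks outright. C8-S1 drops to a single bond, and C4-C9 drops to a double bond. S1-O5 is drawn single on both sides.

Note to self: read the left side atom by atom. The sulfur partner is a three-atom chain, with C8 doubly bonded to S1 and S1 singly bonded to O5, a formal plus on S1 and a formal minus on O5. C8 also carries one hydrogen and the cyanomethyl group. The other partner is an alkyne: C4 and C9 are triply bonded, with a methyl group on C4 and bromine on C9.

The ends of the chain, C8 and O5, are the atoms that pick up new partners, and S1 in the middle gets none. So the chain adds across the alkyne through its two ends, and both new bonds belong to the same step. Mind the orientation when redrawing: C8 goes to the methyl-bearing carbon C4, and O5 goes to the bromine-bearing carbon C9.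

Right side: a five-membered ring, walking round from C8 to S1, O5, C9, C4 and back to C8. The ring keeps one carbon-carbon double bond, C4-C9, with the methyl group and the bromine still in their places. S1 is bonded to O5 and C8 only, and the formal charges on S1 and O5 are gone. C8 now has four single bonds, to hydrogen, S1, C4 and the cyanomethyl carbon, and it is a stereocentre in the drawn product. The cyano group, the methyl group and the bromine ride along: no bond of theirs changes in this step.

Each number in a solvent rests on single points at the gas-phase geometries, in electronic energy at B3LYP-D3(BJ)/def2-SVP, and is set against the gas phase; the barrier is counted from the complex of the two partners; up to 0.5 kcal/mol counts as about the same. The calculation finds a barrier of 21.2 kcal/mol in the gas phase for this step. At this saddle point the reacting atoms C8, S1, O5, C9 and C4 form a ring of five atoms. For acetonitrile, the conductor-like model lowers the barrier by 0.8 kcal/mol; SMD lowers it by 1.6 kcal/mol. For toluene, the conductor-like model lowers the barrier by 0.3 kcal/mol; SMD lowers it by 0.5 kcal/mol: both count as about the same as in the gas phase. Acetonitrile and toluene leave the barrier about where the other does, 0.5 kcal/mol apart, both in the conductor-like model. The charges are IAO charges. The labelled atoms are C8, S1 and O5 of the three-atom chain and C4 and C9 of the alkyne, and at them C8-C4 and O5-C9 form, C8-S1 drops to a single bond and C4-C9 drops to a double bond. The labelled atoms bear 0.40 e less charge, whatever its sign, at the transition state than at the reactant end of the path. In every 100 steps computed alike whose labelled atoms bear over 0.10 e less charge, signs aside, at the transition state, acetonitrile in the conductor-like model lowers the barrier in 30, raises it in 35 and leaves it about the same in 35: this step belongs to the 30 with the lower barrier; in SMD acetonitrile lowers this step's barrier. The def2-SVP basis is too small for the bonds of oxidised sulfur. This step's gas-phase barrier is better taken from ωB97M-V/def2-TZVP, which on the same geometries gives 29.1 kcal/mol.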